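`C[C@:5]1(c2cc(F)cc(F)c2)[CH:6]=[CH:7][O:1]1>>C/[C:5](c1cc(F)cc(F)c1)=[CH:6]/[CH:7]=[O:1]`

`C[C@@:5]1(c2c(F)c(F)c(F)c(F)c2F)[CH:6]=[CH:7][O:1]1>>C/[C:5](c1c(F)c(F)c(F)c(F)c1F)=[CH:6]/[CH:7]=[O:1]`

The two reactions drawn here belong to one class: read from left to right, each is a four-electron ring opening of a 2H-oxete.

What stays the same in both reactions is the reacting core: a four-membered ring of one oxygen and three carbons, with one carbon-carbon double bond inside it. In the 3,5-difluorophenyl member and the pentafluorophenyl member alike, O1 is bonded to C5 and C7, C5 is bonded to C6, and C6 is double-bonded to C7. C6 and C7 each bear one hydrogen; C5 is the saturated ring carbon and bears a methyl group and an aryl group. The change is the same in both reactions: O1-C5 breaks and the ring opens, with no new bond between atoms that were apart. In the same step C7-C6 drops to a single bond, C6-C5 rises to a double bond and O1-C7 rises to a double bond. The one group that differs is the aryl group, which sits directly on C5, an atom that loses a bond. In the 3,5-difluorophenyl member this aryl ring carries two fluorines, both meta to its point of attachment, and three hydrogens. In the pentafluorophenyl member all five free ring positions carry fluorine: two ortho, two meta and one para. Each product is an open-chain unsaturated aldehyde: O1 and C7 make up the carbonyl group, and C5, bearing the methyl and aryl groups, is the other end of the carbon-carbon double bond to C6.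

The level and the medium stay the same throughout: B3LYP-D3(BJ)/def2-SVP, in the gas phase; two barriers that lie 1.0 kcal/mol or less apart count as too close to call; the two barriers have one kind of zero: the reactant at its lowest located minimum; both kinds of energy are asked on one set of geometries, optimised at B3LYP-D3(BJ)/def2-SVP, with the harmonic frequencies from there; 298.15 K and 1 atm, ideal gas, are the conditions of the free energies. In electronic energy the barrier is 22.3 kcal/mol for the 3,5-difluorophenyl member and 23.9 kcal/mol for the pentafluorophenyl member, a gap of 1.6 kcal/mol with the 3,5-difluorophenyl member as the lower. The 3,5-difluorophenyl member's barrier stands at 20.4 kcal/mol and the pentafluorophenyl member's at 21.8 kcal/mol in free energy: the two lie 1.4 kcal/mol apart, and the 3,5-difluorophenyl member has the lower barrier. The barriers move by -1.9 kcal/mol for the 3,5-difluorophenyl member and by -2.1 kcal/mol for the pentafluorophenyl member between electronic energy and free energy; with its sign, as the pentafluorophenyl member's barrier less the 3,5-difluorophenyl member's, the gap reads +1.6 kcal/mol and then +1.4 kcal/mol: a move of 0.2 kcal/mol. Taking the counted pairs of the class together, 368 pairs of 264 reactions, a gap moves by 0.4 kcal/mol in the median where a barrier moves by 1.9 kcal/mol (sizes alone), and by 1.0 kcal/mol or less in eight pairs of ten; where the gap is called in electronic energy, in 296 pairs, the order holds in free energy in 282, turns in none and is too close to call in 14; this pair is among those counted. Should a further pair of this class come up, the gap in electronic energy stands for the gap in free energy, give or take 1.0 kcal/mol in eight cases of ten; against a gap's 0.4 kcal/mol, a barrier's own median move is 1.9 kcal/mol: twice as much or more; these numbers leave aside how near the harmonic treatment comes to the truth. The gap of this pair moves by 0.2 kcal/mol, which lies within the 1.0 kcal/mol of eight in ten; the 3,5-difluorophenyl member has the lower barrier in electronic energy and in free energy alike: the order holds.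

How often such an estimate holds was counted on some computed cases of the class; for further cases it may hold less often.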